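Bonds to make and break in `C[C:6]#[N+:9][O-:7].C[C:3](c1ncco1)=[O:8]>>C[C:6]1=[N:9][O:7][C@@:3](C)(c2ncco2)[O:8]1`: C6-O8 and O7-C3 form, and none is drawn as breaking outright.

The step drawn here, read from left to right, is a 1,3-dipolar cycloaddition of a nitrile oxide to a carbonyl group.

The left-hand molecule is acetonitrile oxide, `C[C:6]#[N+:9][O-:7]`: a methyl group on C6, C6 triply bonded to N9, and N9 bonded to O7, with the positive formal charge on N9 and the negative one on O7. Its partner is a ketone, `C[C:3](=[O:8])c1ncco1`: the carbonyl carbon C3 carries a methyl group and an oxazole ring, attached through the ring carbon that lies between the ring nitrogen and the ring oxygen, and C3 is double-bonded to O8. The carbon end of the nitrile oxide, C6, takes the carbonyl oxygen O8, and its oxygen end, O7, takes the carbonyl carbon C3. C6-N9 goes from a triple to a double bond, and O8-C3 drops to a single bond. New in `C[C:6]1=[N:9][O:7][C@@:3](C)(c2ncco2)[O:8]1` is a five-membered ring of C6, N9, O7, C3 and O8, with both formal charges gone: C3 now bears two ring oxygens, a methyl group and the oxazole ring, as a drawn stereocentre, and C6 bears a methyl group, O8 and a double bond to N9.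

Both barriers count from the separated molecules, at B3LYP-D3(BJ)/def2-SVP in the gas phase, with geometries and harmonic frequencies of that level; in this class two molecules meet at the saddle point. At absolute zero the vibrations still hold energy, the zero-point energy; its change up to the saddle point corrects the electronic barrier. This step has an electronic barrier of 8.8 kcal/mol; with zero-point energy it stands at 9.6 kcal/mol: a correction of +0.8 kcal/mol. 69 steps of the class are counted: their median correction is +1.0 kcal/mol, and four of five run from +0.7 kcal/mol to +1.7 kcal/mol; this step's correction lies inside that range. With 1.0 kcal/mol added, the electronic barrier met the barrier with zero-point energy within 0.7 kcal/mol in at least four of five counted steps; the same serves for a further step of the class. Tried on this step: 8.8 kcal/mol and 1.0 kcal/mol add up to 9.8 kcal/mol; the calculation gives 9.6 kcal/mol: 0.2 kcal/mol off, inside the margin.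

How often such an estimate holds was counted on some computed cases of the class; for further cases it may hold less often.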